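`C/[N:5]=[C:6](\C1CC1)[O:7][C:2](C)=O>>C[N:5]([C:6](C1CC1)=[O:7])[C:2](C)=O`

`C/[N:5]=[C:6](\c1ccc(C#N)cc1)[O:7][C:2](C)=O>>C[N:5]([C:6](c1ccc(C#N)cc1)=[O:7])[C:2](C)=O`

The two reactions shown share their class: either one, taken from left to right as drawn, is a Mumm rearrangement.

One group separates the two reactions: the cyclopropyl member has a cyclopropyl ring on C6, and the 4-cyanophenyl member has a 4-cyanophenyl ring on that same carbon. On the left-hand side of each reaction stands one molecule. Its C6 is double-bonded to N5, which carries a methyl group, and single-bonded to O7. O7 in turn is bonded to C2, the carbonyl carbon of an acetyl group. On the right-hand side stands one molecule again, made of the same atoms. N5 now carries three carbons: its methyl carbon, C6 and C2. O7 is a carbonyl oxygen on C6, so N5 bears two carbonyl groups on the right-hand side. The bond changes are the same in both reactions. The N5-C2 bond is new on the right-hand side. The O7-C2 bond is gone. C6-N5 drops to a single bond, and C6-O7 rises to a double bond. The changed group stands directly on C6 on both sides, and C6 is an atom whose bonds change. N5 and O7 are its neighbours there. C2 is further off, reached through O7 on the left-hand side and through N5 on the right-hand side. In the 4-cyanophenyl member, the cyano group sits on the ring carbon opposite the one bonded to C6.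

Lower means more negative or less positive, and a lower member is named only where the two differ by more than 1.0 kcal/mol; in the solvent model no structure is relaxed again: reactants and products stand as optimised in the gas phase; the four reaction energies are electronic energies, computed at B3LYP-D3(BJ)/def2-SVP; right-hand side less left-hand side, taken between the reactant and the product, each at its lowest located minimum: that is either member's reaction energy. For the reaction energy in the gas phase the calculation returns -20.7 kcal/mol for the cyclopropyl member and -18.3 kcal/mol for the 4-cyanophenyl member; the two differ by 2.4 kcal/mol, with the cyclopropyl member the lower. The cyclopropyl member has a reaction energy of -20.4 kcal/mol in a conductor-like polarizable continuum model of toluene, the 4-cyanophenyl member one of -18.2 kcal/mol; the two differ by 2.2 kcal/mol, with the cyclopropyl member the lower. The difference, the 4-cyanophenyl member's reaction energy less the cyclopropyl member's, is what a formal exchange would cost or give: the 4-cyanophenyl member's reaction forwards together with the cyclopropyl member's backwards. The cyclopropyl member's reaction energy shifts by +0.3 kcal/mol between the gas phase and the conductor-like model of toluene; the 4-cyanophenyl member's shifts by +0.1 kcal/mol; that takes the difference from +2.4 kcal/mol to +2.2 kcal/mol: a change of 0.2 kcal/mol. In this class, where 136 pairs of 109 reactions are counted, the median sizes are 0.5 kcal/mol for the shift of a reaction energy and 0.3 kcal/mol for the change of a difference; in eight pairs out of ten the change stays at 0.6 kcal/mol or less; a lower member is named in the gas phase in 96 pairs; in the conductor-like model of toluene that member stays lower in 93, gives way in none, and the call is too close in 3; that count includes this pair. For a pair of the class that was not counted, the difference in the gas phase serves as the estimate in the conductor-like model of toluene, to within 0.6 kcal/mol eight times out of ten; the lower member stays the lower in 93 of 96 pairs that can be ranked; for a single reaction energy the median shift is 0.5 kcal/mol, above the difference's 0.3 kcal/mol yet under two times that; whether the continuum model is right in itself, these counts do not say. For this pair the rule is off by 0.2 kcal/mol, a miss within the 0.6 kcal/mol that covers eight pairs in ten; the ranking is the same both times: the cyclopropyl member lies lower in the gas phase and in the conductor-like model of toluene.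

How often such an estimate holds was counted on some computed cases of the class; for further cases it may hold less often.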